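Which groups sit on the reacting atoms in `CC/[N:6]=[N+:1](\C)[N-:3]C(C)=O.Cl[C:2]#[CH:7]>>CC[N:6]1[N:1](C)[N:3](C(C)=O)[CH:7]=[C:2]1Cl`? As drawn, from left to right, this step is a 1,3-dipolar cycloaddition of an azimine to an alkyne.

In the azimine, a chain of three nitrogens, N6 carries an ethyl group, N1 a methyl group and N3 an acetyl group. N6 is doubly bonded to N1, which bears the formal positive charge, and N3 bears the formal negative charge. In the alkyne, C2 carries chlorine and C7 carries one hydrogen.

Which atoms pair up? Two bonds form: N6-C2 joins the ethyl-bearing end of the chain to the chlorine-bearing carbon, and N3-C7 joins the acetyl-bearing end to the carbon with the hydrogen.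

What becomes of the multiple bonds? N6-N1 drops to a single bond. C2-C7, a triple bond in the alkyne, is a double bond in the product.

What does the product look like? It is a five-membered ring of N6, N1, N3, C7 and C2. Each of the three nitrogens ends with three single bonds, and the formal charges of N1 and N3 are gone.

Every barrier here is an electronic energy at B3LYP-D3(BJ)/def2-SVP; the geometries are those optimised in the gas phase, and a solvent model enters by single-point energies on them; a barrier is counted from the separated molecules.

This step's barrier is 5.6 kcal/mol in the gas phase and 7.3 kcal/mol in a conductor-like polarizable continuum model of toluene: the change of medium shifts the barrier by +1.7 kcal/mol.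

Taking the 406 counted steps of the class together, eight of ten shifts lie from +0.8 kcal/mol to +3.3 kcal/mol, around a median of +2.0 kcal/mol; this step belongs to those counted and lies within that span.

Turning to a further step of this class, add 2.0 kcal/mol to its barrier in the gas phase to estimate the one in the conductor-like model of toluene, the margin being 1.3 kcal/mol, the farthest that the span runs from its median; that margin is on the change of medium alone; at 1.3 kcal/mol the margin is over half of the median's 2.0 kcal/mol: the rule says which way the barrier shifts rather than how far.

On the present step 5.6 kcal/mol plus 2.0 kcal/mol comes out at 7.6 kcal/mol; in the conductor-like model of toluene the calculation finds 7.3 kcal/mol; the gap, 0.3 kcal/mol, lies inside the margin; without the 2.0 kcal/mol of the rule the gap is 1.7 kcal/mol.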